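Which bonds have to be made and broken in `[CH2:9]([C@:1](Cc1ccccc1F)([O:5][C:2](C)=[O:6])C)c1nc(nc(c1)OC)OC>>c1(/[CH:9]=[C:1](\Cc2ccccc2F)C)cc(nc(OC)n1)OC.C[C:2](=[O:5])[OH:6]`? O6-H9 forms, C1-O5 breaks and C9-H9 breaks. As drawn, the step is a loss of acetic acid from an acetate.

Which groups stand on the reacting atoms? C1 carries no hydrogen: its four neighbours are a methyl carbon, the methylene carbon of an ortho-fluorobenzyl group, O5 and C9. C9 is a methylene carbon with two hydrogens, H9 among them, and its fourth bond goes to the ring. That ring is six-membered, with two nitrogen atoms and two methoxy groups.

Which of the two acetate oxygens takes up H9? In the reactant O5 is the oxygen bonded to C1, and O6 is the carbonyl oxygen on C2. In the product the former H9 is bonded to O6. C2-O6 drops to a single bond, O5-C2 turns into a double bond, and C9-C1 becomes a double bond. The alkene product has C9 bonded to the ring, to one hydrogen and to C1.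

How long are the three bonds in the saddle-point structure, and where does H9 stand between C9 and O6? In the reactant the optimised structure shows C1-O5 of length 1.47 Å at the path's start and C9-H9 measuring 1.09 Å at the reactant end. The saddle point shows lengths of 1.35 Å for O6-H9 and 2.11 Å for C1-O5 and 1.28 Å for C9-H9. In the product the computation yields O6-H9 measuring 0.98 Å at the path's end.

How much bonding do these distances carry? Throughout, bond orders are Wiberg values, computed with GFN2-xTB. For the three drawn bonds, the calculation assigns a bond order of 0.32 for O6-H9 at the transition state, a bond order of 0.25 for C1-O5 and a bond order of 0.49 for C9-H9. Around C2, the same structure has a bond order of 1.41 for C2-O6 and a bond order of 1.50 for O5-C2. Between the two carbons of the alkene, it has a bond order of 1.31 for C9-C1.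

How high is the barrier to this arrangement of atoms? For that question, the zero is the path's first minimum, in gas-phase electronic energy. The neural network potential OrbMol v2 produced both geometries and energies. The potential approximates ωB97M-V with def2-TZVPD. A small network taught on like steps at the potential's target DFT level adjusted the electronic energies and left the geometries unchanged. The step needs a 41.6 kcal/mol barrier. A single initial conformer underlies the barrier.

Where do the alkene and acetic acid lie against the acetate? For this step the calculation returns a reaction energy of 8.3 kcal/mol from start to end of the path, where the products remain together as one complex. Zero-point energy is not part of the electronic energies, while a hydrogen moves in this step.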